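The question is which bonds change in `O=c1o[cH:2][cH:5][cH:3][cH:8]1.CC[C:4](C)=[CH2:1]>>CC[C@@:4]1(C)[C@H:8]2C(=O)O[C@H:2]([CH:5]=[CH:3]2)[CH2:1]1`, how the change runs along the path, and how high the barrier lies.

In the pyrone, C8 sits next to the ring carbonyl carbon and C2 sits next to the ring oxygen. C5 and C3 lie between them, so C2, C5, C3 and C8 form a chain of four carbons. In the alkene, C1 is a methylene end, and C4 bears a methyl and an ethyl group. The drawn product shows two new bonds, C8-C4 and C2-C1, and a double bond between C3 and C5, while C1-C4, C2-C5 and C3-C8 have become single bonds. C4 there carries four carbon neighbours. As drawn, from left to right, this step is a Diels-Alder reaction of a 2-pyrone with an alkene.

From these structures one would expect one stage and no intermediate. The forecaster reasoned that a pericyclic addition should pass through a single transition state. It reasoned that the pyrone would have to give up the delocalisation through its ring oxygen and carbonyl. It also reasoned that an alkene with only alkyl groups would bring no electronic activation, so the barrier should sit above that of a plain diene with a plain alkene. The forecaster expected C2-C1 to change before C8-C4 because bonding at C4 would have to pyramidalise a substituted carbon. The forecaster judged that an exothermic step should keep the transition state from a late position, and that the stiff diene should keep it central.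

Now the path: unless the sentence names something else, read every energy as electronic energy at B3LYP-D3(BJ)/def2-SVP in the gas phase and every barrier as measured from the complex of the two partners. Here the charges are IAO charges and the bond orders are of Wiberg's kind, in the IAO basis. The bonds to watch are C8-C4 and C2-C1. Once 2% of the stretch of the path in which the bonds change lies behind, the electronic energy at B3LYP-D3(BJ)/def2-SVP in the gas phase has come to 10.8 kcal/mol above the complex of the two partners; C8-C4 measures 2.83 Å (bond order 0.04), C2-C1 measures 2.55 Å (0.07).

Where does the transition state lie? The transition state lies at 43% of the stretch of the path in which the bonds change. As for its position, the blind forecast that the transition state would be central does not hold: the two forming bonds have made 39% of their change in bond order at the transition state, on average: by that measure (under 40% early, over 60% late) it is early; where it lies on the way, in per cent of the stretch, is another measure. At the transition state, C8-C4 is less advanced than C2-C1.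

How high is the barrier? The calculation gives a barrier that comes to 25.9 kcal/mol above the complex of the two partners, in electronic energy at ωB97M-V/def2-TZVP//B3LYP-D3(BJ)/def2-SVP in the gas phase. Beside it stands a barrier that comes to 23.1 kcal/mol above the complex of the two partners, in electronic energy at B3LYP-D3(BJ)/def2-SVP in the gas phase. The blind forecast of 27.0 kcal/mol for the barrier in electronic energy above the complex of the two partners at B3LYP-D3(BJ)/def2-SVP in the gas phase was 3.9 kcal/mol too high.

Do the two forming bonds change together or one after the other? The blind forecast that C2-C1 would change before C8-C4 along the path has the numbers leaning in its favour: they put C2-C1 ahead, though not by enough on every measure for a firm call. Along the stretch, C2-C1 reaches half of its change at 44% of the stretch of the path in which the bonds change, and C8-C4 reaches half of its change at 58% of that stretch. Concerning the shape of the path, the blind forecast that the path would run in one stage holds: along the path the bonds change in one stage.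

The next look goes to C8-C4 and C2-C1 again. Once 50% of the stretch of the path in which the bonds change lies behind, the electronic energy at B3LYP-D3(BJ)/def2-SVP in the gas phase has come to 21.9 kcal/mol above the complex of the two partners; C8-C4 measures 2.38 Å (bond order 0.37), C2-C1 measures 1.95 Å (0.60).

At 50% of that stretch the path is not yet at its end: the energy there lies 39.6 kcal/mol above the minimum at the product end of the path. The whole step has a reaction energy that comes to -17.7 kcal/mol between the minima at the two ends of the path, in electronic energy at B3LYP-D3(BJ)/def2-SVP in the gas phase.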